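The step is drawn as `N[C:9](N(O)O[CH2:5][OH:7])=[O:4]>>N[CH:9](N(O)O[CH:5]=[O:7])[OH:4]`: a carbonyl carbon, C9, and a carbon bearing a hydroxyl group, C5, sit at the two ends of a chain of one nitrogen and one oxygen.

What changes in this step is this: a carbon-hydrogen bond forms, a hydrogen-oxygen bond forms, a carbon-hydrogen bond breaks, a hydrogen-oxygen bond breaks, a carbon-oxygen single bond becomes a double bond and a carbon-oxygen double bond becomes a single bond; the class of this step holds steps that start from one molecule, taken from two public data sets and computed anew, that share one pattern of such changes with it. Of a structure only the changing bonds, and which of them have an atom in common, decide on membership; 10 non-hydrogen atoms is the largest member's size.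

What does the reactant hold at these atoms? It is one open-chain molecule. C9 carries an amino group, the double-bonded O4 and the chain nitrogen. That nitrogen bears a hydroxyl group of its own and the chain oxygen, which links on to C5. C5 carries H5, a second hydrogen and O7, and O7 holds H7.

Where does each hydrogen go? H5 passes from carbon to carbon: C5-H5 breaks and C9-H5 forms. H7 passes from oxygen to oxygen: O7-H7 breaks and O4-H7 forms.

What becomes of the two carbon-oxygen bonds? C5-O7 rises to a double bond, and C9-O4 drops to a single bond.

Which ring do the reacting atoms make at the saddle point? C9, H5, C5, O7, H7 and O4 form a ring of six atoms.

What is new in the product? C9 now bears the former H5 and a hydroxyl group made of O4 and the former H7, with four single bonds in all. C5 now bears a double-bonded O7, one hydrogen and the chain oxygen.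

Measured from the minimum at the reactant end of the path, the two barriers share one level, B3LYP-D3(BJ)/def2-SVP, which also gave geometries and harmonic frequencies; the gas counts as ideal, 1 atm, 298.15 K; in this class one molecule passes through the saddle point. To the electronic barrier are added the changes in zero-point energy and thermal enthalpy and the entropy term, which is minus the temperature times the change in entropy. This step has an electronic barrier of 47.2 kcal/mol; in free energy it stands at 42.5 kcal/mol: a correction of -4.7 kcal/mol. -3.2 kcal/mol is the median correction over 76 of the class's steps, and -4.3 kcal/mol to -2.5 kcal/mol holds four in five of them; the step told here lies under that range. For a further step of the class: its electronic barrier less 3.2 kcal/mol, margin 1.1 kcal/mol: enough in at least four of five counted steps. The rule's answer for this step is 44.0 kcal/mol, the calculated barrier 42.5 kcal/mol; they part by 1.5 kcal/mol: outside the margin.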